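How far along its path does the saddle point of this step lie, and does the step go with its class in that respect?

At the reactant end of the path, before any bond has started to change, the two molecules on the left of this reaction are each whole: `CC[C:3]#[N+:9][N-:7]C.FC(F)(F)[N:5]=[CH2:1]>>CC[C:3]1=[N:9][N:7](C)[CH2:1][N:5]1C(F)(F)F`. The step drawn here, read from left to right, is a 1,3-dipolar cycloaddition of a nitrile imine to an imine.

The nitrile imine `CC[C:3]#[N+:9][N-:7]C` reacts through a chain of three atoms: C3, N9 and N7. As drawn, C3 is joined to N9 by a triple bond, and N9 is joined to N7 by a single bond. N9 carries a formal positive charge, and N7 carries a formal negative charge. C3 bears an ethyl group and N7 bears a methyl group, so each end of the chain carries an alkyl group, while N9 in the middle has no substituent.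

The imine `[CH2:1]=[N:5]C(F)(F)F` reacts through two atoms, C1 and N5, joined by a double bond. C1 is a methylene end with two hydrogens and no other group. N5 bears a trifluoromethyl group, so the carbon with its three fluorine atoms stands directly next to a reacting atom.

Two new bonds form between the partners. C3-N5 joins the ethyl-bearing carbon of the nitrile imine to the nitrogen of the imine. N7-C1 joins the methyl-bearing nitrogen of the nitrile imine to the methylene carbon of the imine. N5-C1 drops to a single bond. C3-N9 goes from the triple bond drawn on the left to the double bond drawn on the right. No bond breaks in the drawing: each atom keeps the neighbours it had and gains the new ones.

The product end of the path is `CC[C:3]1=[N:9][N:7](C)[CH2:1][N:5]1C(F)(F)F`. Its ring has five atoms, in the order C3, N9, N7, C1, N5 around the ring. Neither N9 nor N7 carries a formal charge there. The ethyl group stays on C3, the methyl group on N7 and the trifluoromethyl group on N5.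

Between these two ends lies the saddle point, where the reacting atoms form a ring of five atoms. Where on the path does it stand?

Energies are electronic, at B3LYP-D3(BJ)/def2-SVP in the gas phase, counted from the complex of the two partners; how far a bond has come means the share made of its change in Wiberg bond order between the path's two ends. The barrier comes to 1.7 kcal/mol, the reaction energy to -56.4 kcal/mol. The saddle point has C3-N5 at 2.41 Å (bond order 0.16) and N7-C1 at 2.17 Å (bond order 0.32). 18%: so far, on the mean, the two forming bonds have come at the saddle point; over 39 steps of the class, computed alike, the median is 21%, and the middle eight tenths run from 19% to 24%: this step lies at the lower edge of that span, within a point of its end. Halved at the median of their reaction energies, -52.4 kcal/mol, these steps show a median of 20% at the saddle points of the more downhill half and of 22% in the other half: 2 points apart, the more downhill half the less far along, but step by step the tie is weak (a correlation of +0.39 between reaction energy and progress; under +0.50): in this class the two halves do not part clearly; this step is of the more downhill half. Three classes, computed alike and ordered by their median reaction energies, each with that median and, behind it, the median of how far the bonds have come at its saddle points: this step's own class, 39 steps: -52.4 kcal/mol, 21%; 103 steps of the kind a Wolff rearrangement: -23.2 kcal/mol, 40%; 210 steps of the kind an electrocyclic ring opening of a cyclobutene: -9.5 kcal/mol, 45%. In this step's class the bonds have come within 3 points of the class's median in eight of ten or more of the steps: so much to allow for on a next step of the class. At the more reliable ωB97M-V/def2-TZVP the median reaction energy for the Wolff rearrangement would be about -33 kcal/mol in place of -23.2 kcal/mol.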